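Student: If I only have the drawn structures of `[H]/[N:9]=[CH:6]\C(=O)C=O` and water, how high would I put the barrier for making `O=CC(=O)CNO`, and what does the saddle point look like?

Tutor: Let me begin with a forecaster who saw the structures alone. The forecaster thought at once of a four-centre addition of water to the imine double bond, with an orientation that it judged to be the reverse of what the polarities would invite. The forecaster reasoned that the neighbouring carbonyl groups should pull electron density away from C6, so that C6 would be the poorer terminus and N9 the richer one. Placing a proton-like hydrogen on that carbon and an oxygen lone pair on that nitrogen would, in the forecaster's view, be a mismatch. The forecaster argued that the small ring would force the hydrogen into a bent position between oxygen and carbon, and that the carbonyl groups would offer it no help. It therefore expected a barrier above what it thought usual for the normal orientation of such an addition. For the geometry, the forecaster reasoned that a demanding step should show forming bonds that are advanced but incomplete. It expected the hydrogen to sit roughly between oxygen and carbon, and it guessed a central transition state.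

Now read the structures yourself. The labelled reaction is `[H]/[N:9]=[CH:6]\C(=O)C=O.[OH2:4]>>O=CC(=O)[CH2:6][NH:9][OH:4]`. Between reactants and product, C6-H4 forms, N9-O4 forms and O4-H4 breaks. The imine bond C6-N9 drops to a single bond. The four atoms H4, O4, N9 and C6 make up the ring of the transition state.

What does the ring look like at the saddle point? The calculation gives 1.43 Å for C6-H4 and 1.72 Å for N9-O4 and 1.25 Å for O4-H4 at the transition state. To speak of how far each bond has changed we need a convention: the charges are IAO charges and the bond orders are of Wiberg's kind, in the IAO basis, at B3LYP-D3(BJ)/def2-SVP on the data set's geometries. With that, the calculation gives an N9-O4 bond order of 0.73 at the transition state and a C6-H4 bond order of 0.40. The breaking bond shows an O4-H4 bond order of 0.44, and the former double bond shows a C6-N9 bond order of 1.17. Expressed as shares, N9-O4 has made 74% of its change in bond order, and C6-H4 has made 43% of its change in bond order. For the water bond, O4-H4 has made 51% of its change in bond order. On the new bond to nitrogen against the new bond to carbon: at the transition state, C6-H4 is less advanced than N9-O4. Against the breaking bond: at the transition state, O4-H4 is less advanced than N9-O4. As an average, the three forming and breaking bonds have made 56% of their change in bond order on average at the transition state. The charges in the ring come out as H4 with a charge of 0.30 e and O4 with a charge of -0.46 e, beside N9 with a charge of -0.19 e and C6 with a charge of -0.29 e.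

Only now do we need energies, and a convention comes with them: the level is B3LYP-D3/TZVP in the gas phase and the energies are given in electronic energy, unless something else is named; a barrier is counted from the separate reactants, each as the data set optimised it on its own. The energies are the RGD1 data set's own, at B3LYP-D3/TZVP; the set assigned the saddle point to this reaction with a trained classifier and reports no path followed from it at a DFT level; bond orders and charges are ours, at B3LYP-D3(BJ)/def2-SVP on the data set's geometries. For the forward direction the calculation gives a barrier of 68.3 kcal/mol in electronic energy at B3LYP-D3/TZVP in the gas phase (above the separate reactants, each as the data set optimised it on its own). Between the two sides it gives a reaction energy of 19.6 kcal/mol in electronic energy at B3LYP-D3/TZVP in the gas phase (between the molecules of the two sides, each as the data set optimised it on its own). For the way back it gives a 48.7 kcal/mol reverse barrier in electronic energy at B3LYP-D3/TZVP in the gas phase (above the product as the data set optimised it on its own).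

That leaves the guesses, one at a time. On the height of the barrier: the blind forecast of 57.0 kcal/mol for the barrier in electronic energy at B3LYP-D3/TZVP in the gas phase (above the separate reactants, each as the data set optimised it on its own) came out 11.3 kcal/mol too low. On the new bond to nitrogen: the blind forecast of 1.78 Å for N9-O4 at the transition state came out 0.06 Å too long, which counts as a hit. On the bond of water that breaks: the forecast of 1.28 Å for O4-H4 came out 0.03 Å too long, which counts as a hit. On the character of the saddle point: the blind forecast that the transition state would be central holds: the transition state is central.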